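`CC/[CH:7]=[N+:8](/C)[O-:6].CC(=O)[C:2](C)=[CH2:5]`

Five atoms make up the ring in which the bonds change: C7, N8, O6, C5 and C2. I write the reaction out: `CC/[CH:7]=[N+:8](/C)[O-:6].CC(=O)[C:2](C)=[CH2:5]>>CC[C@H:7]1[N:8](C)[O:6][CH2:5][C@@:2]1(C)C(C)=O`. Three of the five, C7, N8 and O6, come from `CC/[CH:7]=[N+:8](/C)[O-:6]`. There N8 carries the positive charge and O6 the negative one. N8 also holds a methyl group. C7 holds an ethyl group and one hydrogen. The other two atoms, C2 and C5, come from `CC(=O)[C:2](C)=[CH2:5]`. C5 is a methylene end. C2 carries a methyl group and the acetyl group. The step drawn here, read from left to right, is a 1,3-dipolar cycloaddition of a nitrone to an alkene.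

Now the bonds. Two bonds form: C7-C2 and O6-C5. C7-N8 drops to a single bond. C2-C5 drops to a single bond. I read the other side of the arrow: `CC[C@H:7]1[N:8](C)[O:6][CH2:5][C@@:2]1(C)C(C)=O`. Its ring runs from C7 to N8, on to O6, C5 and C2, and back to C7. N8 stays bonded to O6 and to C7. C2 now has four carbon neighbours: C7, C5, the methyl carbon and the acetyl carbon. The drawn structure has two marked stereocentres, C7 and C2. The acetyl group stays whole. The ethyl group on C7 and the methyl group on N8 stay in place. The path I follow is the exo one, with acetyl as the reference group, and the carbonyl group on C2 is s-trans.

I walk the path from the reactant end, and for that I need energies and bond orders. Unless something else is named, an energy here is an electronic energy at B3LYP-D3(BJ)/def2-SVP in the gas phase and a barrier is counted from the complex of the two partners. The bond orders are of Wiberg's kind, in the IAO basis. I fix my eye on C7-C2 and O6-C5. At 2% of the stretch of the path in which the bonds change, the electronic energy at B3LYP-D3(BJ)/def2-SVP in the gas phase is 6.2 kcal/mol above the complex of the two partners, with C7-C2 at 2.87 Å (bond order 0.03), O6-C5 at 2.52 Å (0.07).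

Where does the transition state lie? The transition state lies at 55% of the stretch of the path in which the bonds change. How far have the bond changes come there? Judged by how far the bond changes have come at the transition state, 43% on average (under 40% early, over 60% late), the transition state is central; the per cent of the stretch says where it lies on the way, which is another measure. How high is the barrier? The calculation gives a barrier of 19.5 kcal/mol at B3LYP-D3(BJ)/def2-SVP in the gas phase, in electronic energy, above the complex of the two partners, alongside a barrier of 22.1 kcal/mol at ωB97M-V/def2-TZVP//B3LYP-D3(BJ)/def2-SVP in the gas phase, in electronic energy, above the complex of the two partners. The path has a single stage. I go back to C7-C2 and O6-C5 at the transition state. At 55% of the stretch of the path in which the bonds change, the electronic energy at B3LYP-D3(BJ)/def2-SVP in the gas phase is 19.5 kcal/mol above the complex of the two partners, with C7-C2 at 2.25 Å (bond order 0.36), O6-C5 at 1.94 Å (0.47). At 55% of that stretch the path is not yet at its end: the energy there lies 33.7 kcal/mol above the minimum at the product end of the path. The step carries a -14.2 kcal/mol reaction energy at B3LYP-D3(BJ)/def2-SVP in the gas phase, in electronic energy, between the minima at the two ends of the path.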